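The forecaster could see the structures of this step, the bonds that change, the level and the medium. It could see no number of the calculation.

The step as drawn is `FC(F)(F)C/[C:1](=[O+:5]/[O-:3])[CH2:4]C(F)(F)F>>FC(F)(F)C/[C:1]([O:5][OH:3])=[CH:4]\C(F)(F)F`. On the left, C1 is bonded to O5, which carries a formal positive charge, and O5 is bonded to the end oxygen O3, which carries a formal negative charge. C1 also bears two alkyl arms, and each arm ends in a trifluoromethyl group. One of these arms runs through C4, and H4 is one of the hydrogens on C4. On the right, the former H4 stands on O3, O3 is singly bonded to O5, and C4 is doubly bonded to C1. The other arm on C1 is the same on both sides. H4-C4 breaks and H4-O3 forms; C4-C1 rises to a double bond, and C1-O5 drops to a single bond.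

As drawn, from left to right, this step is a 1,4-shift of a hydrogen from the syn alkyl group of a carbonyl oxide to its end oxygen.

How high should the climb be? The forecaster reasoned that H4 would leave with a partly hydridic or neutral character. It expected C4 to take on alkene character in a position inductively destabilised by its trifluoromethyl group. It reasoned that the other trifluoromethyl group would pull density from the oxide unit and make O3 slightly less nucleophilic. The forecaster thought that the fluorinated chain would be stiffer and the cyclic transition state harder to reach. The forecaster concluded that all of this should push the barrier above that of a simple alkyl-substituted carbonyl oxide.

Where should the hydrogen stand at the transition state? The forecaster pictured H4 roughly midway between C4 and O3. It expected H4-C4 to be stretched and H4-O3 to be the shorter of the two bonds.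

What look should the transition state have? The forecaster reasoned that a strongly downhill step should have no late transition state. It thought that the need to reorganise the chain into a ring should count as well. The forecaster concluded that the transition state would be central.

Now to the calculation, and to the path as a whole. The path runs in one stage.

What does the step cost? The level is ωB97M-V/def2-TZVP//B3LYP-D3(BJ)/def2-SVP in the gas phase and the energies are given in electronic energy, unless something else is named; a barrier is counted from the minimum at the reactant end of the path. Between the two ends the calculation places a -23.0 kcal/mol reaction energy in electronic energy between the minima at the two ends of the path at ωB97M-V/def2-TZVP//B3LYP-D3(BJ)/def2-SVP in the gas phase. For the climb itself it arrives at a barrier in electronic energy above the minimum at the reactant end of the path at ωB97M-V/def2-TZVP//B3LYP-D3(BJ)/def2-SVP in the gas phase that comes to 13.1 kcal/mol. The blind forecast of 19.0 kcal/mol for the barrier in electronic energy above the minimum at the reactant end of the path at ωB97M-V/def2-TZVP//B3LYP-D3(BJ)/def2-SVP in the gas phase lies 5.9 kcal/mol over the calculated value.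

Next comes the geometry around the moving hydrogen. The path begins with H4-C4 at 1.10 Å at the reactant end of the path. The optimised structure then has H4-C4 at 1.34 Å at the transition state. The forecast of 1.32 Å for H4-C4 is 0.02 Å shorter than the calculated value and counts as a hit. On the oxygen side the computed structure has H4-O3 at 1.35 Å. The forecast of 1.26 Å for H4-O3 is 0.09 Å shorter than the calculated value and counts as a hit. The path ends with H4-O3 at 0.97 Å at the product end of the path.

One question remains, on the bonding at the transition state. The bond orders are of Wiberg's kind, in the IAO basis and the charges are IAO charges, at B3LYP-D3(BJ)/def2-SVP. The two bonds to the moving hydrogen show a bond order of 0.37 for H4-O3 at the transition state and a bond order of 0.50 for H4-C4. The carbon skeleton and the oxide unit show a bond order of 1.26 for C4-C1 and a bond order of 1.36 for C1-O5. The moving atom itself carries 0.20 e on H4 at the reactant end of the path and 0.26 e on H4 at the transition state. By these positive charges, the guess that H4 would leave with a partly hydridic or neutral character does not hold. How far have the bonds come? H4-O3 has covered 42% of the way to its product bond order, and H4-C4 has covered 44% of the way to its product bond order. H4-C4 and H4-O3 are about equally far along at the transition state. On average the two forming and breaking bonds stand at 43% of their change in bond order at the transition state. The structure has a synchronicity of 0.98 at the transition state. The blind forecast that the transition state would be central holds: this is a central transition state.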